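Look at the drawn reaction, and keep your eye on the labels: `C1N(c2c(C)cc(cc2)NC([C@@H]2N(CCC2)C(C)=O)=O)C[C@H:7](C1)N1CCC[C@H]1C.c1ccc2C(=O)[N:2]([O:6])C(c2c1)=O>>CC(=O)N1CCC[C@@H]1C(=O)Nc1ccc(N2C[C:7](CC2)N2CCC[C@H]2C)c(c1)C.c12ccccc2C([N:2]([OH:6])C1=O)=O`. On the left stands the substrate, whose C7 sits in a ring and carries H7 and the nitrogen of another ring. Beside it stands the phthalimide oxyl, with O6 bonded to N2. What changes on the right? The former H7 sits on O6: the H7-O6 bond forms and the C7-H7 bond breaks. The drawing shows a hydrogen atom transfer to the phthalimide N-oxyl radical.

What would you forecast from this drawing alone? The forecaster was given the structures, the bonds that change, the method and the questions, and no number. The forecaster reasoned that the lone pair on the neighbouring amine nitrogen would stabilise the developing radical and weaken the bond to H7. The forecaster argued that the two alkyl ring substituents would add further stabilisation. A polar effect should help as well, with electron density flowing from the amine carbon toward the oxyl and lowering the barrier. The forecaster judged that the radical could not approach entirely freely, and that some contact between the partners would be lost at the transition state. The forecaster assumed an intrinsic cost for moving a hydrogen between carbon and oxygen. The forecaster concluded on one figure for the barrier from these points.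

And the transition state? The forecaster pictured it as central. The hydrogen should sit slightly closer to oxygen, since an oxygen-hydrogen bond should naturally be shorter than a carbon-hydrogen bond. The forecaster put one figure on each of the two bonds from that picture.

Now for energies: the zero is the partners' complex, with gas-phase electronic energy. OrbMol v2 (a neural network potential) gave energies and structures. The potential mimics ωB97M-V/def2-TZVPD. Electronic energies were corrected by a small network taught on similar steps at the potential's target DFT level.

How high is the climb? The calculation arrives at a barrier of 14.9 kcal/mol. The blind guess of 9.0 kcal/mol for the barrier was 5.9 kcal/mol too low. For the step as a whole, you have a reaction energy that comes to 3.7 kcal/mol between the minima at either end, the products lying together as one complex. The start is one located arrangement of the partners, in one conformer, which need not be the lowest.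

Turn now to the geometry, and look at the oxyl's own bond: N2-O6 shows N2-O6 of length 1.25 Å at the path's reactant end, an N2-O6 distance of 1.32 Å at the saddle and an N2-O6 distance of 1.36 Å at the product end of the path.

What about the carbon side? Here you find C7-H7 of length 1.11 Å at the reactant end and a C7-H7 distance of 1.24 Å at the transition state. The forecast of 1.30 Å for C7-H7 ended up 0.06 Å too long.

That leaves the oxygen side, where the calculation returns an H7-O6 separation of 1.00 Å in the path's last minimum and an H7-O6 distance of 1.39 Å in the transition state. The guess of 1.23 Å for H7-O6 proved 0.16 Å too short. The electronic energies include no zero-point energy, and a hydrogen moves in this step. The saddle point lies below the separated partners.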